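In the reactant `CC(C)([C:4]#[N:1])[CH2:6][NH:9][CH3:8]` a quaternary carbon carries two methyl groups, the cyano group C4-N1 and the methylene carbon C6. C6 is bonded to the secondary amine nitrogen N9, and N9 bears the methyl carbon C8, one of whose hydrogens is H8. The products are the three-membered ring imine `CC1(C)/[C:4](=[N:1]/[H])[CH2:6]1` and the small imine `[NH:9]=[CH2:8]`. Comparing the drawings, C6-C4 forms and closes the three-membered ring, N1-H8 forms, C6-N9 breaks and C8-H8 breaks. C8-N9 rises to a double bond, and the triple bond C4-N1 drops to a double bond.

The forecaster reasoned that two sigma bonds and a nitrile pi bond would be traded for a weak ring bond, a bond from nitrogen to hydrogen and a new pi bond, so the barrier should be high. It reasoned further that the cyano group would have to bend away from linearity for N1 to reach H8 while C4 leans toward C6. The forecaster thought that the methyl hydrogen would be a poor one to give up, and that the neighbouring amine nitrogen should help the transfer somewhat. The two methyl groups on the quaternary carbon were expected to help ring closure only slightly. The forecaster argued that H8 should be largely delivered to N1 at the saddle point. Closure of a three-membered ring with poor orbital alignment was expected to be the less advanced change, so that C6-C4 should remain long there.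

The energies are electronic energies at B3LYP-D3/TZVP in the gas phase, each side as the set optimised it, each molecule on its own: the energies and the saddle point come from the RGD1 data set, which assigned the saddle point to this reaction with a trained classifier and reports no path followed from it at a DFT level. Ours are the bond orders (Wiberg, IAO basis) and the IAO charges, at B3LYP-D3(BJ)/def2-SVP on the set's geometries.

At the saddle point the reacting atoms form a ring of six atoms, and the optimised structure has 2.06 Å for C6-C4 and 1.25 Å for N1-H8 and 2.38 Å for C6-N9 and 1.40 Å for C8-H8 at the transition state. For the ring-closing contact, the forecast of 2.10 Å for C6-C4 came out 0.04 Å too long, which counts as a hit. The forecast of 1.20 Å for N1-H8 came out 0.05 Å too short, which counts as a hit. The bond orders tell how far each change has come: C6-C4 has made 40% of its change in bond order, and N1-H8 has made 55% of its change in bond order. On the breaking side, C6-N9 has made 62% of its change in bond order, and C8-H8 has made 60% of its change in bond order. Set against the ring closure, C6-N9 is further along than C6-C4 at the transition state, and at the transition state, C6-C4 is less advanced than C8-H8. Turning to the two forming bonds: the blind forecast that N1-H8 would be further along than C6-C4 at the transition state has the numbers leaning in its favour: they put N1-H8 ahead, though not by enough on every measure for a firm call. Over the whole set, the four forming and breaking bonds have made 54% of their change in bond order on average at the transition state, and the transition state is central.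

The energies come next. The calculation gives a barrier above the reactant that comes to 95.9 kcal/mol. As to this height, the blind forecast of 88.0 kcal/mol for the barrier came out 7.9 kcal/mol too low. The two sides differ by a reaction energy that comes to 51.6 kcal/mol. The way back has a 44.3 kcal/mol reverse barrier above the separate products.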